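In `C[C@:1]1(c2ccc(Br)cc2)[CH:6]=[CH:4][CH2:8][S:7]1(=O)=O>>C/[C:1](c1ccc(Br)cc1)=[CH:6]\[CH:4]=[CH2:8].O=[S:7]=O`, the carbon C1 carries a methyl group and a bromophenyl ring with the bromine para to C1, and within a five-membered ring it is bonded to the sulfur S7 and to the alkene carbon C6. S7 bears two oxygens, and its other ring neighbour is the methylene carbon C8. C6 and C4 carry one hydrogen each and are joined by the only carbon-carbon double bond of the ring, and C4 links on to C8. The two carbons on sulfur thus differ as drawn: C1 has no hydrogen and bears both substituents, whereas C8 has two hydrogens and no substituent. C1 has four different groups on it, and the reactant is drawn as a single enantiomer.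

The right-hand side holds two species, `[CH2:8]=[CH:4]/[CH:6]=[C:1](\C)c1ccc(Br)cc1` and `O=[S:7]=O`. The second is sulfur dioxide, made up of S7 and its two oxygens, with none of the ring carbons. The first is an open chain of the four carbons C1, C6, C4 and C8, with the methyl group and the bromophenyl ring on C1 and a terminal methylene at C8. Its double bonds stand at the two ends of the chain, and its central single bond lies where the ring had its double bond. As drawn, the methyl group and C4 stand on the same side of the C1-C6 double bond, with the bromophenyl ring on the opposite side. C1 is no stereocentre in the diene. All of this can be read from the two ends of the reaction, and the drawings leave open how high the saddle point between them lies.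

Each number in a solvent rests on single points at the gas-phase geometries, in electronic energy at B3LYP-D3(BJ)/def2-SVP, and is set against the gas phase; the barrier is counted from the minimum at the reactant end of the path; up to 0.5 kcal/mol counts as about the same. For this extrusion of sulfur dioxide, the calculation gives a barrier of 17.7 kcal/mol in the gas phase. With the conductor-like model, acetonitrile raises the barrier by 1.2 kcal/mol; toluene raises it by 0.7 kcal/mol. With SMD, acetonitrile raises the barrier by 1.2 kcal/mol; toluene raises it by 0.4 kcal/mol: the second counts as about the same as in the gas phase. Which of the two continuum models is used, the conductor-like one or SMD, moves the barrier by no more than 0.5 kcal/mol for either solvent. By charge is meant the IAO charge. The labelled atoms are the substituted ring carbon C1, the alkene carbons C6 and C4, the methylene carbon C8 and the sulfur S7; at them C1-S7 and C8-S7 break, C1-C6 and C4-C8 each rise to a double bond, and C6-C4 drops to a single bond. Signs aside, the labelled atoms bear 0.59 e less charge at the transition state than at the reactant end of the path. Take 100 steps computed alike whose labelled atoms bear over 0.10 e less charge, signs aside, at the transition state: acetonitrile in the conductor-like model lowers the barrier in 31 of them, leaves it about the same in 35 and raises it in 34; this step is among the 34 with the higher barrier; in SMD acetonitrile raises this step's barrier. This step's gas-phase barrier is better taken from ωB97M-V/def2-TZVP, which on the same geometries gives 32.3 kcal/mol.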